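`Br[C@@H:7]1[CH2:3][CH:5]=[N:2]1`

The bonds to examine, C3-C7, C3-C5, N2-C7 and C5-N2, all lie in the reaction as drawn, `Br[C@@H:7]1[CH2:3][CH:5]=[N:2]1>>Br/[CH:7]=[N:2]/[CH:5]=[CH2:3]`. The step drawn here, read from left to right, is a four-electron ring opening of a 1-azetine.

The reactant is a four-membered ring of C7, C3, C5 and N2. C7 is a saturated ring carbon: it carries a bromine atom and one hydrogen, is bonded to C3 and N2, and is a stereocentre drawn with a defined configuration. C3 is a methylene group between C7 and C5. C5 bears one hydrogen and is joined to N2 by the one double bond of the ring. N2 bears no hydrogen and has no substituent outside the ring. The bromine atom is the one substituent on the ring apart from hydrogen, and it stands on C7, one of the two ends of the bond that has to go.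

Between the two drawings, no pair of unconnected atoms becomes bonded. C3-C7 breaks, and it is the one bond lost. The other three change in bond order: C3-C5 rises to a double bond, N2-C7 rises to a double bond, and C5-N2 drops to a single bond. The product is an open chain. Its new features are two double bonds: C3 is now a terminal methylene carbon doubly bonded to C5, and C7, which has ceased to be a stereocentre, bears the bromine atom and one hydrogen at a double bond to N2. As drawn, the bromine atom and C5 stand trans across that double bond.

On geometries from B3LYP-D3(BJ)/def2-SVP throughout: electronic energies in the gas phase, with barriers from the reactant at its lowest located minimum. This step's barrier reads 29.3 kcal/mol at B3LYP/def2-SVP and 29.4 kcal/mol at B3LYP-D3(BJ)/def2-SVP, a move by +0.1 kcal/mol. The 328 steps of its class computed alike show -0.3 kcal/mol in the median for that change, eight of ten between -1.3 kcal/mol and +0.3 kcal/mol: this step lies inside that span. The class's median move, -0.3 kcal/mol, is small: what counts on a next step of this class computed alike is the allowance: the barrier at B3LYP/def2-SVP with the median added came within 1.0 kcal/mol of the barrier at B3LYP-D3(BJ)/def2-SVP in eight of ten or more of these steps. On this step itself 29.3 kcal/mol with the median added gives 29.0 kcal/mol, 0.4 kcal/mol from the 29.4 kcal/mol at B3LYP-D3(BJ)/def2-SVP: within that allowance.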